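A: Start with the drawn structures: `Fc1cc(ccc1-c1nnn(CCNc2ccnc3c2ccc(Cl)c3)c1)[C:4]#[CH:2].c1(OC)ccc(cc1)[N:7]=[N+:8]=[N-:5]>>c1(-[n:7]2[n:8][n:5][c:4](-c3ccc(-c4nnn(CCNc5c6ccc(Cl)cc6ncc5)c4)c(F)c3)[cH:2]2)ccc(cc1)OC`

B: Which atoms carry the labels?

A: In the substrate, C2 is the terminal alkyne carbon, the one bearing hydrogen, and C4 is the alkyne carbon bonded to the fluorine-bearing benzene ring. In the anisyl azide, N7 is the nitrogen bonded to the anisyl ring, N8 is the central nitrogen and N5 is the terminal one. In the product, C2-N7 and C4-N5 are new bonds. The product carries a new five-membered triazole ring, and the remote triazole and chloroquinoline parts of the substrate are drawn the same on both sides. As drawn, the step is a cycloaddition of an azide to a terminal alkyne that gives the 1,4-triazole.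

B: What would somebody reason from the drawing?

A: The forecaster was given the drawings, the bonds that change, the method and the questions, and no number. The forecaster reasoned that an uncatalysed step would have to pay for bending both the azide and the alkyne. It judged that neither the methoxy group nor the fluoroaryl ring should shift the barrier much. The forecaster thought that stacking between the anisyl ring and the large substrate should stabilise the partners in contact, and that only part of that contact would remain at the transition state. It expected a barrier slightly above those of small model systems for that reason.

B: And the new bonds?

A: The forecaster expected both bonds to be long at the saddle point, and it expected C4-N5 to be a little shorter than C2-N7. It reasoned that N5 carries no substituent and that its end of the azide should bend easily. The forecaster thought that N7 would have its lone pair and aryl conjugation to reorganise. It assumed that the open terminal carbon C2 would shorten C2-N7 slightly.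

B: Then to the calculation. What are its terms?

A: Values are gas-phase electronic energy, counted from the partners' complex. A neural network potential named OrbMol v2 supplied both energies and geometries. The potential mimics ωB97M-V/def2-TZVPD. A small network trained on like steps at the potential's target DFT level corrected geometries and energies alike.

B: How large is the barrier?

A: The computation gives a barrier that comes to 25.5 kcal/mol. The blind guess of 23.0 kcal/mol for the barrier lies 2.5 kcal/mol under the calculated value. The barrier starts from a single conformer and arrangement of the partners, and a lower one is not ruled out.

B: What is the other energy of the step?

A: This step has a reaction energy of -67.5 kcal/mol from start to end of the path.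

B: How far have the bonds changed at the saddle point?

A: GFN2-xTB gave charges and Wiberg bond orders. The new bonds carry a C2-N7 bond order of 0.26 at the transition state and a C4-N5 bond order of 0.24. The alkyne carbons show a C2-C4 bond order of 2.53. The azide has an N7-N8 bond order of 1.43 and an N8-N5 bond order of 2.11.

B: What lengths do the new bonds have in the product?

A: The product has a C2-N7 length of 1.35 Å in the path's last minimum and C4-N5 measuring 1.36 Å at the end of the path.

B: Now the saddle point itself, beginning with C2-N7.

A: The computed structure shows C2-N7 measuring 2.10 Å in the transition structure. The forecast of 2.18 Å for C2-N7 is 0.08 Å longer than the calculated value.

B: And C4-N5?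

A: The same structure has a C4-N5 separation of 2.19 Å in the transition structure. The guess of 2.10 Å for C4-N5 is 0.09 Å shorter than the calculated value. The forecast that C4-N5 would be shorter than C2-N7 at the saddle point does not hold.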